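What can be told from two drawings alone? The forecaster thought first of a ring-forming addition in which both new bonds close in a single step. The drawings themselves show this: `Cl[C:1]1=[CH:8]C[CH:4]=[CH:5]1.O=C[C:9](F)=[CH2:3]>>O=C[C@:9]1(F)[C@H:4]2C[C@H:8]([C:1](Cl)=[CH:5]2)[CH2:3]1`. To fix the names, partner A is `Cl[C:1]1=[CH:8]C[CH:4]=[CH:5]1`, which bears C1, C4, C5 and C8, and partner B is `[CH2:3]=[C:9](F)C=O`, which bears C3 and C9. C8 and C4 are the outer carbons of the two conjugated double bonds in the five-membered ring. C1 bears the chlorine. C3 is the methylene end of the other molecule, and C9 bears both the fluorine and the aldehyde group.

The forecaster reasoned that the aldehyde group should leave C3 the more exposed and more reactive carbon. It mistakenly supposed that the fluorine would make C9 reluctant to pyramidalise, when fluorine in fact favours pyramidalisation of the carbon that bears it, and reasoned from this premise that the bond to C9 should still be long while the bond to C3 would be the shorter one. The chlorine was thought to matter only as a slight brake. On the height of the climb, the forecaster argued that a ring already fixed in the reactive shape should keep the enthalpy cost down, but that bringing two molecules into one would cost entropy. It expected the fluorine and the endo arrangement to add something on top. The forecaster concluded that long forming bonds and a product expected to lie below the reactants should place the transition state early.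

What has to be known first is the geometry of the saddle point, where the reacting atoms form a ring of six atoms in the endo arrangement, with the aldehyde carbonyl group s-cis to the reacting C3-C9 double bond. How close have C8 and C3 come? The optimised structure has C8-C3 at 2.01 Å at the transition state, against C8-C3 at 1.56 Å at the product end of the path. For this contact, the blind forecast of 2.08 Å for C8-C3 at the transition state was 0.07 Å too long, which counts as a hit. And the other end of the ring? There the saddle point shows C4-C9 at 2.63 Å, and the finished adduct has C4-C9 at 1.58 Å at the product end of the path. The blind forecast of 2.55 Å for C4-C9 at the transition state was 0.08 Å too short, which counts as a hit.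

A distance alone does not say how much bonding is present, and a second measure is needed. Here by bond order is meant the Wiberg bond order in the IAO basis, by charge the IAO charge, at B3LYP-D3(BJ)/def2-SVP. On that measure C8-C3 stands at 49% of its change in bond order at the transition state, and C4-C9 stands at 19% of its change in bond order. Across both contacts, on average the two forming bonds stand at 34% of their change in bond order. Concerning where the saddle point lies on the path: the blind forecast that the transition state would be early holds: the transition state is early.

There remains the height, and a height means nothing until its convention is fixed. Throughout, energies are given in free energy (low modes after Grimme, 1 M) at ωB97M-V/def2-TZVP//B3LYP-D3(BJ)/def2-SVP in the gas phase, unless something else is named, and a barrier is counted from the separated molecules. How much does the answer depend on the method chosen? With one set of geometries, keeping the structures of the saddle point and of the minima on both sides as B3LYP-D3(BJ)/def2-SVP gave them, the barrier in free energy (low modes after Grimme, 1 M) above the separated molecules in the gas phase is 18.5 kcal/mol at B3LYP-D3(BJ)/def2-SVP, 27.7 kcal/mol at B3LYP/6-31G(d), 22.8 kcal/mol at B3LYP-D3(BJ)/def2-TZVP, 25.4 kcal/mol at ωB97X-D/6-311+G(d,p) and 26.2 kcal/mol at ωB97M-V/def2-TZVP. Where does the path end? The adduct is reached with a reaction energy in free energy (low modes after Grimme, 1 M) between the separate, relaxed molecules of the two sides at ωB97M-V/def2-TZVP//B3LYP-D3(BJ)/def2-SVP in the gas phase that comes to -15.8 kcal/mol. The figure to be judged is a 26.2 kcal/mol barrier in free energy (low modes after Grimme, 1 M) above the separated molecules at ωB97M-V/def2-TZVP//B3LYP-D3(BJ)/def2-SVP in the gas phase. Against that figure, the blind forecast of 23.0 kcal/mol for the barrier in free energy (low modes after Grimme, 1 M) above the separated molecules at ωB97M-V/def2-TZVP//B3LYP-D3(BJ)/def2-SVP in the gas phase was 3.2 kcal/mol too low.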